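Question: which bonds does the step `C/[N:6]=[CH:8]/[CH:7]=[N+:4]=[N-:5]>>C[n:6]1[cH:8][cH:7][n:4][n:5]1` make and break, and what is its reaction energy? As drawn, from left to right, this step is a ring closure of an alpha-diazoimine to a 1,2,3-triazole. One bond has to be made, N6-N5, and no pair of bonded atoms is parted outright. N6-C8 and C7-N4 drop to single bonds and C8-C7 rises to a double bond. The reactant is an open chain: an imine whose nitrogen N6 is double-bonded to C8, with C7 linking C8 to a diazo group. N6 carries a methyl group. N5 is the terminal atom of the diazo group and bears the formal negative charge; N4, the central atom, bears the formal positive charge. The product is a five-membered ring of three nitrogens and two carbons, drawn with no formal charge on any atom. Each reaction energy is the difference between the reactant and the product, each at its lowest located minimum: what the product side has, less what the reactant side has; in this class one molecule becomes another; the geometries, the harmonic frequencies and the energies all come from one level, B3LYP-D3(BJ)/def2-SVP in the gas phase; each species counts as an ideal gas at 1 atm, 298.15 K. This step's reaction energy is -22.2 kcal/mol in electronic energy and -19.1 kcal/mol in free energy: a correction of +3.1 kcal/mol. By itself the entropy term is +1.5 kcal/mol: no molecule is gained or lost, so little free motion is traded for vibration or back; the remaining +1.6 kcal/mol of the correction comes from zero-point energy and thermal enthalpy. Class aside, over 14,077 computed steps in which one molecule becomes another, none larger than 26 non-hydrogen atoms, the corrections centre on a median of 0.0 kcal/mol, with four in five between -1.7 kcal/mol and +2.8 kcal/mol; without a class to go by, the estimate is the electronic reaction energy itself, give or take 2.8 kcal/mol. Among 92 counted steps of this class the median correction is +3.1 kcal/mol; +2.3 kcal/mol to +3.7 kcal/mol holds four in five; this step's own correction lies inside that range. Knowing the class sharpens the estimate: add 3.1 kcal/mol to the electronic reaction energy of a further step to reach the one in free energy, margin 0.8 kcal/mol (how far that range reaches from its median); the margins told here describe the correction's spread, not the reaction energy's accuracy. On this step the coarser rule adds nothing: -22.2 kcal/mol against -19.1 kcal/mol computed, 3.1 kcal/mol apart, outside the coarser rule's margin of 2.8 kcal/mol. The class's rule on this step: -22.2 kcal/mol plus 3.1 kcal/mol gives -19.1 kcal/mol, which is the computed value to the tenth; the nearer estimate is the class's.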